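Which bonds change in the step `[CH:6]#[N+:1][CH2-:4].FC(F)(F)Oc1ccc([C:3]#[N:7])cc1>>FC(F)(F)Oc1ccc([C:3]2=[N:7][CH2:4][N:1]=[CH:6]2)cc1`, and what margin belongs on the barrier of a further step of its class? The answer starts at the reacting atoms as drawn. In `[CH:6]#[N+:1][CH2-:4]`, C6 is a terminal carbon with one hydrogen, triple-bonded to the positively charged nitrogen N1, and N1 also bears C4, a methylene end with the negative formal charge. In `[N:7]#[C:3]c1ccc(OC(F)(F)F)cc1`, the cyano group has C3 as its carbon and N7 as its terminal nitrogen; C3 stands on a benzene ring, and the para position of that ring holds the trifluoromethoxy group. As drawn, from left to right, this step is a 1,3-dipolar cycloaddition of a nitrile ylide to a cyano group.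

Two bonds form. C6-C3 is a new carbon-carbon bond, and it joins the hydrogen-bearing end of the ylide to the cyano carbon. C4-N7 is a new carbon-nitrogen bond, and it joins the methylene end of the ylide to the cyano nitrogen. The bond C3-N7, drawn triple in the reactant, is drawn double in the product `FC(F)(F)Oc1ccc([C:3]2=[N:7][CH2:4][N:1]=[CH:6]2)cc1`. In that product the atoms C3, N7, C4, N1 and C6 make up a ring of five atoms, with the aryl group on C3 and one hydrogen on C6. C4 is now a methylene carbon between the two ring nitrogens, and N1 is double-bonded to C6. The drawn product carries formal charges on none of its atoms, and both of its ring double bonds join a carbon to a nitrogen.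

The geometries are those optimised in the gas phase, and a solvent model enters by single-point energies on them; the zero of every barrier is the separated molecules; every barrier here is an electronic energy at B3LYP-D3(BJ)/def2-SVP. In the gas phase this step's barrier is 6.0 kcal/mol; in a conductor-like polarizable continuum model of acetonitrile it is 8.3 kcal/mol; that makes a shift of +2.3 kcal/mol. Looking at all 34 counted steps of this class, the barrier shifts by a median of +2.0 kcal/mol, in eight of ten steps by +0.4 kcal/mol to +3.8 kcal/mol; this step is one of the counted; it lies within that span. If a further step of this class is in question, its barrier in the gas phase plus 2.0 kcal/mol stands for the one in the conductor-like model of acetonitrile; the margin on that is 1.8 kcal/mol, the farthest that the span runs from its median; what the margin covers is the shift's spread among the counted steps, not a model's error; at 1.8 kcal/mol the margin is over half of the median's 2.0 kcal/mol: the rule says which way the barrier shifts rather than how far. For the step at hand, 6.0 kcal/mol plus 2.0 kcal/mol gives 8.0 kcal/mol, while the conductor-like model of acetonitrile gives 8.3 kcal/mol, and that leaves 0.3 kcal/mol, inside the margin; with nothing added the gap would be 2.3 kcal/mol.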